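The bonds to be made and broken are read from the reaction as drawn: `CS(=O)(=O)[N:9]=[N+:6]=[N-:8].CC(C)(C)OC[C:1]#[CH:3]>>CC(C)(C)OC[c:1]1[n:9](S(C)(=O)=O)[n:6][n:8][cH:3]1`. The step drawn here, read from left to right, is a 1,3-dipolar cycloaddition of an azide to an alkyne. N9-C1 and N8-C3 are the two bonds that form, and the drawing marks none that breaks. The azide is methanesulfonyl azide, with a chain of three nitrogen atoms. N9 is bonded to sulfur and carries no formal charge, N6 stands in the middle of the chain with the formal positive charge, and N8 stands at its free end with the formal negative charge. The sulfur atom on N9 bears two doubly bonded oxygen atoms and a methyl group. The alkyne is tert-butyl propargyl ether. C3 is its terminal carbon and bears one hydrogen, and C1 is its internal carbon and bears a methylene group, whose oxygen links it to the tert-butyl group. The product is a triazole, a five-membered ring that runs from C1 through N9, N6, N8 and C3 back to C1. Its two substituents stand on neighbouring ring atoms: the methanesulfonyl group on N9 and the tert-butoxymethyl group on C1. N6-N8, drawn as a double bond in the azide, and C1-C3, drawn as a triple bond in the alkyne, both stand as ring bonds in the product. Barriers are told in electronic energy, at B3LYP-D3(BJ)/def2-SVP; as its zero a barrier has the separated molecules; the structures are the gas-phase ones throughout, and a solvent model is laid on them in single-point calculations. The barrier of this step is 6.0 kcal/mol in the gas phase, 8.2 kcal/mol in a conductor-like polarizable continuum model of toluene, a shift of +2.2 kcal/mol with the change of medium. Taking the 486 counted steps of the class together, this change of medium moves the barrier by +1.1 kcal/mol in the median; +0.6 kcal/mol to +1.7 kcal/mol covers eight of ten steps; this step, itself counted, lies above that span. As for a further step of this class, add 1.1 kcal/mol to its barrier in the gas phase to estimate the one in the conductor-like model of toluene, in most cases within 0.6 kcal/mol, the farthest that the span runs from its median; the margin tells how well the one medium's barrier can stand in for the other's, nothing on the continuum model's accuracy; more than half of the median shift is margin here (0.6 kcal/mol of 1.1 kcal/mol): the direction carries to a further step, the size much less so. On the present step 6.0 kcal/mol plus 1.1 kcal/mol comes out at 7.1 kcal/mol; the calculation in the conductor-like model of toluene gives 8.2 kcal/mol; the gap, 1.1 kcal/mol, lies outside the margin; the barrier in the gas phase, left as it is, lies 2.2 kcal/mol from the value computed in the conductor-like model of toluene.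

How often such an estimate holds was counted on some computed cases of the class; for further cases it may hold less often.

This step's gas-phase barrier is better taken from ωB97M-V/def2-TZVP, which on the same geometries gives 16.6 kcal/mol.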